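`CC(C)(Cl)[C:2]#[CH:8].C[BH:4]C`

The bonds to be made are C8-B4 and C2-H4, and the bond to be broken is B4-H4, in `CC(C)(Cl)[C:2]#[CH:8].C[BH:4]C>>CC(C)(Cl)/[CH:2]=[CH:8]/[B:4](C)C`. The step drawn here, read from left to right, is a hydroboration of an alkyne by a free monomeric borane, boron and hydrogen adding to one side over four centres. On the left stand two molecules, the terminal alkyne `[CH:8]#[C:2]C(C)(C)Cl` and dimethylborane `C[BH:4]C`. On the right stands one molecule, the alkenylborane `C[B:4](C)/[CH:8]=[CH:2]/C(C)(C)Cl`. B4 carries two methyl groups beside H4. The new bond to boron stands at the terminal carbon C8, which bears a hydrogen; the new bond to H4 stands at the internal carbon C2, which is joined to a carbon bearing chlorine and two methyl groups. C8-C2, a triple bond on the left, is drawn as a double bond on the right. Across that double bond, as drawn, B4 and the chlorine-bearing carbon lie on opposite sides, and H4 lies on the side of B4.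

A reaction energy here is the product side's energy less the reactant side's, taken between the separate, relaxed molecules of the two sides; the class is one in which two molecules become one; everything here is at B3LYP-D3(BJ)/def2-SVP in the gas phase, the geometries and harmonic frequencies too. This step's reaction energy is -56.7 kcal/mol in electronic energy and -52.2 kcal/mol with zero-point energy: a correction of +4.5 kcal/mol. The correction is a change in zero-point energy, the energy that every vibration keeps even at absolute zero: one molecule made from two has more vibrations than the two had together. Across all classes, over 22,029 computed steps in which two molecules become one (none larger than 28 non-hydrogen atoms), +4.5 kcal/mol is the median correction, and from +3.4 kcal/mol to +5.6 kcal/mol lie four in five; for a similar step of a class not counted here: add 4.5 kcal/mol to its electronic reaction energy; margin 1.1 kcal/mol. That count is mostly of cycloadditions, though, and a whole class of any kind can lie outside its margin. Within the class, over 104 counted steps, the correction has its median at +4.4 kcal/mol; +3.8 kcal/mol to +4.6 kcal/mol holds four of five; the step told here stands inside that range. On a further step of the class the estimate of the reaction energy with zero-point energy is its electronic reaction energy plus 4.4 kcal/mol, give or take 0.6 kcal/mol, that range's farthest reach from its median; both margins are on the correction between the two kinds of energy, neither on the level's own error. For this step the coarser estimate, -52.2 kcal/mol, meets the computed value to the tenth. By the class's median, -56.7 kcal/mol plus 4.4 kcal/mol, the estimate for this step is -52.3 kcal/mol: a gap of 0.1 kcal/mol to the computed -52.2 kcal/mol, inside the class's margin of 0.6 kcal/mol; on this step the rule by the count of molecules is the closer of the two.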